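For the step `Fc1cccc([C:10]([CH:7]=[C:2]=[O:5])=[O:6])c1.C[C:4]#[C:3]C>>C[c:4]1[o:6][c:10](-c2cccc(F)c2)[cH:7][c:2](=[O:5])[c:3]1C`, how far along its path does the saddle point lie, and where does that stand among the steps of its class?

Two bonds have to be made, O6-C4 and C2-C3, and the drawn reaction breaks none. As drawn, from left to right, this step is a [4+2] cycloaddition of an alpha-oxoketene with an alkyne to a 4H-pyran-4-one.

The alpha-oxoketene `[O:5]=[C:2]=[CH:7][C:10](=[O:6])c1cccc(F)c1` brings a chain of four atoms to the step: O6, C10, C7 and C2, in that sequence. O6 is the oxygen of a ketone carbonyl at C10. C2 is the central carbon of the ketene, double-bonded to O5 on one side and to C7 on the other. C7 carries one hydrogen and links C10 to C2. C10 carries a phenyl ring with a fluorine atom meta to the point of attachment. The alkyne `C[C:4]#[C:3]C` brings two atoms, C4 and C3, joined by the triple bond, and each of them bears a methyl group. O6, at one end of the chain, bonds to C4. C2, at the other end, bonds to C3.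

The product `C[c:4]1[o:6][c:10](-c2cccc(F)c2)[cH:7][c:2](=[O:5])[c:3]1C` holds a ring of six atoms: O6, C4, C3, C2, C7 and C10. In this ring C4 is bonded to O6 and keeps its methyl group. C3 keeps its methyl group and is bonded to C2. C2 bears O5 as a carbonyl oxygen, C7 keeps its hydrogen, and C10 keeps the fluorinated phenyl ring.

The remaining bonds of the chain and the alkyne change their orders. C10-C7 rises to a double bond. O6-C10 drops to a single bond, C7-C2 drops to a single bond, and C4-C3 drops from a triple to a double bond. O5-C2 is drawn as a double bond on both sides of the arrow. O6 goes from a carbonyl oxygen with one neighbour to a ring oxygen with two, C10 and C4. C2 goes from a ketene carbon with two neighbours to a ring carbon with three: C7, C3 and O5. No hydrogen moves in the drawn reaction.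

How far a bond has come means the share that it has made of its change in Wiberg bond order between the path's two ends; energies are electronic, at B3LYP-D3(BJ)/def2-SVP, in the gas phase, counted from the complex of the two partners. This step's barrier is 20.8 kcal/mol and its reaction energy -53.6 kcal/mol. The saddle point in numbers: O6-C4 2.39 Å (bond order 0.11) and C2-C3 1.87 Å (bond order 0.48). At the saddle point the two forming bonds have come 28% of their way on the mean; its class, 102 steps computed alike, has a median of 24%, with eight of ten from 15% to 27%: this step lies at the upper edge of that span, within a point of its end. Cut in two at their median reaction energy, -58.8 kcal/mol, these steps part so: the more downhill half has its saddle points at a median of 21%, the other half at 26%: in this class the bonds have come less far at the saddle points of the more downhill steps; this step is of the less downhill half. Three classes, computed alike and ordered by their median reaction energies, each with that median and, behind it, the median of how far the bonds have come at its saddle points: this step's class, 102 steps: -58.8 kcal/mol, 24%; a [2,3]-sigmatropic rearrangement of an allylic sulfoxide or selenoxide (the Mislow-Evans type), 43 steps: -10.6 kcal/mol, 45%; an uncatalysed transfer of two hydrogens from an alcohol to an imine, 38 steps: +2.2 kcal/mol, 52%. Of every 100 steps of this step's class 0 have the bond in O6-C4's place further along at the saddle point, 81 the one in C2-C3's place, and in 19 the two are level or no call can be made; in this step C2-C3 is the further along. Eight of ten or more of the steps of this step's class keep within 9 points of its median; allow for as much on a next step of the class; less far the more downhill that next step is. At the more reliable ωB97M-V/def2-TZVP the median reaction energy for the [2,3]-sigmatropic rearrangement of an allylic sulfoxide or selenoxide would be about -2 kcal/mol in place of -10.6 kcal/mol. By experiment, the equilibrium between an allylic sulfoxide and its sulfenate usually lies on the side of the sulfoxide.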